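I start from what is drawn: `COC(OC)[CH2:8][OH:1].C[N:9]=[CH2:4]>>COC(OC)[CH:8]=[O:1].C[NH:9][CH3:4]`.

H8-C4 forms and H1-N9 forms. H8-C8 breaks and O1-H1 breaks. In the same step, C8-O1 rises to a double bond and C4-N9 drops to a single bond. As drawn, from left to right, this step is an uncatalysed transfer of two hydrogens from an alcohol to an imine.

I read the atoms one by one. C8 carries O1, H8 and one further hydrogen, and it is joined to the carbon with the two methoxy groups. O1 carries H1. N9 carries a methyl group and is double-bonded to C4, a methylene end. So H1 goes from oxygen to nitrogen, and H8 goes from carbon to carbon. C8 keeps its other hydrogen. On the product side, N9 carries two methyl groups and the former H1.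

Now I need a height. How high does the saddle point stand above the separated molecules? How far does that number differ from level to level? The saddle point and the minima on both sides were optimised at B3LYP-D3(BJ)/def2-SVP. Every other level is a single point on those structures. The level is B3LYP-D3(BJ)/def2-SVP in the gas phase, the energies are given in electronic energy and a barrier is counted from the separated molecules, unless something else is named.

I take the shifts now, one level at a time. I begin with the two levels whose names stand nearest to the geometry's own. From B3LYP-D3(BJ)/def2-SVP to B3LYP/def2-SVP//B3LYP-D3(BJ)/def2-SVP the barrier, counted from the separated molecules, rises by 5.1 kcal/mol; both barriers are in electronic energy in the gas phase. With another basis set, from B3LYP-D3(BJ)/def2-SVP to B3LYP/6-31G(d)//B3LYP-D3(BJ)/def2-SVP the barrier, counted from the separated molecules, rises by 7.3 kcal/mol (this shift includes the effect of dropping the dispersion correction); both barriers are in electronic energy in the gas phase.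

Now I turn to a new name. From B3LYP-D3(BJ)/def2-SVP to ωB97X-D/6-311+G(d,p)//B3LYP-D3(BJ)/def2-SVP the barrier, counted from the separated molecules, rises by 8.7 kcal/mol; both barriers are in electronic energy in the gas phase. I keep that name and take its other basis set: from B3LYP-D3(BJ)/def2-SVP to ωB97X-D/def2-TZVP//B3LYP-D3(BJ)/def2-SVP the barrier, counted from the separated molecules, rises by 9.0 kcal/mol; both barriers are in electronic energy in the gas phase. One name is left. From B3LYP-D3(BJ)/def2-SVP to M06-2X/6-311+G(d,p)//B3LYP-D3(BJ)/def2-SVP the barrier, counted from the separated molecules, rises by 10.8 kcal/mol; both barriers are in electronic energy in the gas phase.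

Where do the barriers themselves stand? I go through them in the same order. The geometry's own level comes first, with a barrier of 18.2 kcal/mol in electronic energy above the separated molecules at B3LYP-D3(BJ)/def2-SVP in the gas phase. Next the calculation has a barrier of 23.3 kcal/mol in electronic energy above the separated molecules at B3LYP/def2-SVP//B3LYP-D3(BJ)/def2-SVP in the gas phase. The other basis set brings a barrier of 25.5 kcal/mol in electronic energy above the separated molecules at B3LYP/6-31G(d)//B3LYP-D3(BJ)/def2-SVP in the gas phase. For the new name I write down a barrier of 26.9 kcal/mol in electronic energy above the separated molecules at ωB97X-D/6-311+G(d,p)//B3LYP-D3(BJ)/def2-SVP in the gas phase. Its other basis set brings a barrier of 27.2 kcal/mol in electronic energy above the separated molecules at ωB97X-D/def2-TZVP//B3LYP-D3(BJ)/def2-SVP in the gas phase. The last name carries a barrier of 29.0 kcal/mol in electronic energy above the separated molecules at M06-2X/6-311+G(d,p)//B3LYP-D3(BJ)/def2-SVP in the gas phase.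

That leaves the two ends of the path. Two molecules go in and two come out. What lies between the two sides? I keep the same order. The geometry's own level has a reaction energy that comes to -3.6 kcal/mol in electronic energy between the separate, relaxed molecules of the two sides at B3LYP-D3(BJ)/def2-SVP in the gas phase. Next stands a reaction energy that comes to -3.7 kcal/mol in electronic energy between the separate, relaxed molecules of the two sides at B3LYP/def2-SVP//B3LYP-D3(BJ)/def2-SVP in the gas phase. Then I note a reaction energy that comes to -4.8 kcal/mol in electronic energy between the separate, relaxed molecules of the two sides at B3LYP/6-31G(d)//B3LYP-D3(BJ)/def2-SVP in the gas phase. The new name brings a reaction energy that comes to -3.2 kcal/mol in electronic energy between the separate, relaxed molecules of the two sides at ωB97X-D/6-311+G(d,p)//B3LYP-D3(BJ)/def2-SVP in the gas phase. Its other basis set has a reaction energy that comes to -3.5 kcal/mol in electronic energy between the separate, relaxed molecules of the two sides at ωB97X-D/def2-TZVP//B3LYP-D3(BJ)/def2-SVP in the gas phase. I close the list with a reaction energy that comes to -1.0 kcal/mol in electronic energy between the separate, relaxed molecules of the two sides at M06-2X/6-311+G(d,p)//B3LYP-D3(BJ)/def2-SVP in the gas phase.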